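`O=[N+]([O-])c1cccc([C:7]([CH:5]=[C:3]=[O:1])=[O:9])c1.C[C:10]#[CH:2]>>C[c:10]1[c:3](=[O:1])[cH:5][c:7](-c2cccc([N+](=O)[O-])c2)[o:9][cH:2]1`

`c1cc([C:7]([CH:5]=[C:3]=[O:1])=[O:9])ccn1.C[C:10]#[CH:2]>>C[c:10]1[c:3](=[O:1])[cH:5][c:7](-c2ccncc2)[o:9][cH:2]1`

The pair shown is made of two reactions of a single class: from left to right as drawn, a [4+2] cycloaddition of an alpha-oxoketene with an alkyne to a 4H-pyran-4-one each time.

Both the 3-nitrophenyl member and the 4-pyridyl member start from the same alkyne, propyne, with the methyl group on C10 and a hydrogen on C2, and from the same ketene chain: C7 bears the carbonyl oxygen O9 and is joined to C5, and C5 is double-bonded to C3, which carries O1. Those two molecules make up the left-hand side of each reaction. The right-hand side of each is one molecule with a six-membered ring that holds one oxygen atom. Going round that ring, the atoms run O9, C2, C10, C3, C5, C7 and back to O9. The right-hand side has two bonds that the left-hand side lacks: O9-C2 forms and C3-C10 forms. No bond is gone outright. O9-C7 drops to a single bond, C5-C3 drops to a single bond, C2-C10 drops from triple to double, and C7-C5 rises to a double bond.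

The one group that is changed is the group on C7: 3-nitrophenyl in one member, 4-pyridyl in the other. On the left-hand side it sits on C7 as the carbonyl carbon, and on the right-hand side on C7 as the ring carbon between O9 and C5, so on both sides it stands directly on an atom whose bonds change. Away from C7 stand the atoms that tell the two groups apart: the nitro group of the 3-nitrophenyl member, meta to the bond to C7, and the ring nitrogen of the 4-pyridyl member, para to that bond.

Right-hand side less left-hand side, taken between the separate, relaxed molecules of the two sides: that is either member's reaction energy; two reaction energies within 1.0 kcal/mol of each other are too close to call; otherwise the more negative one is named as the lower; in the solvent model no structure is relaxed again: reactants and products stand as optimised in the gas phase; the level B3LYP-D3(BJ)/def2-SVP and electronic energy are common to the four reaction energies.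

The 3-nitrophenyl member's reaction energy in the gas phase amounts to -62.0 kcal/mol, the 4-pyridyl member's to -63.1 kcal/mol; the difference comes to 1.1 kcal/mol, and the lower value belongs to the 4-pyridyl member.

The 3-nitrophenyl member has a reaction energy of -61.4 kcal/mol in a conductor-like polarizable continuum model of toluene, the 4-pyridyl member one of -62.4 kcal/mol: a difference of 1.0 kcal/mol, too close to call.

The difference, the 4-pyridyl member's reaction energy less the 3-nitrophenyl member's, is itself a reaction energy: that of a formal exchange, the 4-pyridyl member's reaction run forwards and the 3-nitrophenyl member's run backwards.

The 3-nitrophenyl member's reaction energy shifts by +0.6 kcal/mol between the gas phase and the conductor-like model of toluene; the 4-pyridyl member's shifts by +0.7 kcal/mol; the difference between the two changes by 0.1 kcal/mol, from -1.1 kcal/mol to -1.0 kcal/mol.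

For 333 pairs from 229 reactions of the class, a pair's difference changes by a median of 0.2 kcal/mol, against 0.6 kcal/mol for a reaction energy alone, both as sizes; in eight pairs out of ten the change is 0.5 kcal/mol or less; for the 217 pairs that can be ranked in the gas phase, the ranking in the conductor-like model of toluene is the same in 207, reversed in none and too close to call in 10; this pair was itself counted.

If a further pair from the class is to be judged, the difference in the gas phase is kept as the estimate in the conductor-like model of toluene, with 0.5 kcal/mol either way covering eight cases out of ten; in 207 of the 217 ranked pairs the lower member stays the same; one reaction energy alone shifts by 0.6 kcal/mol in the median, at least double the 0.2 kcal/mol of a difference; the 0.5 kcal/mol reflects how the differences scatter, not how accurate the continuum model is.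

Held against that rule, this pair's difference changes by 0.1 kcal/mol, within the rule's 0.5 kcal/mol; the 4-pyridyl member lies lower in the gas phase, while in the conductor-like model of toluene no lower member can be named.

How often such an estimate holds was counted on some computed cases of the class; for further cases it may hold less often.

On the same geometries the more reliable ωB97M-V/def2-TZVP gives gas-phase reaction energies of -55.1 kcal/mol for the 3-nitrophenyl member and -56.1 kcal/mol for the 4-pyridyl member.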